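Look first at what sits around the reacting atoms, taking the cyclopropyl case as the model: `C1CC1[C:9]#[N+:1][O-:5].CC[C:4](C)=[CH2:6]>>CC[C@@:4]1(C)[C:9](C2CC2)=[N:1][O:5][CH2:6]1`. On one side stands `C1CC1[C:9]#[N+:1][O-:5]`. Here C9 carries the cyclopropyl group and a triple bond to N1, N1 carries a formal plus charge, and O5 on N1 carries a formal minus charge. On the other side stands `CC[C:4](C)=[CH2:6]`. C4 bears a methyl and an ethyl group and has no hydrogen on it, while C6 is a bare methylene end with two hydrogens.

Now walk through the ring closure as drawn. C9-C4 forms and O5-C6 forms. C4-C6 drops to a single bond. C9 and N1 stay joined, by a double bond in the product. The formal charges on N1 and O5 are gone from the drawn product `CC[C@:4]1(C)[CH2:6][O:5][N:1]=[C:9]1C1CC1`, which has a ring of five atoms. C4 ends up with four carbon neighbours: the methyl, the ethyl, C6 and C9. O5 ends up between N1 and C6. At the transition state the reacting atoms likewise make a ring of five atoms, in all six members.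

Only one thing changes along the series. The alkene stays the same throughout, and the group on C9 varies. That group sits directly on an atom that takes a new bond, and it stays there in the product.

The six fall into two sets as drawn. Two members put a halogen straight on C9: the bromo member `[O-:5][N+:1]#[C:9]Br` and the chloro member `[O-:5][N+:1]#[C:9]Cl`. The other four put a carbon there. The ethyl member `CC[C:9]#[N+:1][O-:5]` gives a product with an ethyl group on C9 and another on C4, and only the one on C9 is the group that varies. The cyclopropyl group brings a three-membered ring. The trifluoromethyl member `[O-][N+]#CC(F)(F)F` has a carbon with three fluorines. The vinyl member `C=CC#[N+][O-]` brings a carbon-carbon double bond, and in its product `C=CC1=NOC[C@]1(C)CC` that double bond stands right next to the carbon-nitrogen double bond.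

Two questions matter to anyone who wants to make these rings. How high is the climb for each member? And which other quantity moves from member to member along with that climb?

Start with what the finished ring is worth. The level is ωB97M-V/def2-TZVP//B3LYP-D3(BJ)/def2-SVP in the gas phase and the energies are given in electronic energy, unless something else is named; a barrier is counted from the separated molecules. In the calculation, in rising order of the reaction energy in electronic energy between the separate, relaxed molecules of the two sides at ωB97M-V/def2-TZVP//B3LYP-D3(BJ)/def2-SVP in the gas phase: the chloro member, -60.2 kcal/mol; the bromo member, -57.4 kcal/mol; the trifluoromethyl member, -55.2 kcal/mol; the cyclopropyl member, -47.9 kcal/mol, and the vinyl member, -47.4 kcal/mol, and the ethyl member, -47.1 kcal/mol, about the same.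

With those values in view, the climb can be set beside them. Across the series the barrier in electronic energy above the separated molecules at ωB97M-V/def2-TZVP//B3LYP-D3(BJ)/def2-SVP in the gas phase goes up as the reaction energy in electronic energy between the separate, relaxed molecules of the two sides at ωB97M-V/def2-TZVP//B3LYP-D3(BJ)/def2-SVP in the gas phase goes up. How well does a straight line do? A line through the 6 members gives the barrier in electronic energy above the separated molecules at ωB97M-V/def2-TZVP//B3LYP-D3(BJ)/def2-SVP in the gas phase a slope of 0.5 kcal/mol per kcal/mol against the reaction energy in electronic energy between the separate, relaxed molecules of the two sides at ωB97M-V/def2-TZVP//B3LYP-D3(BJ)/def2-SVP in the gas phase, with r squared 0.98 and a scatter of 0.4 kcal/mol.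

A fair test is to hide one member and ask the other five about it. Set the chloro member aside and draw the line through the rest. Where does the line put it? A line against the reaction energy in electronic energy between the separate, relaxed molecules of the two sides at ωB97M-V/def2-TZVP//B3LYP-D3(BJ)/def2-SVP in the gas phase that was fitted without the chloro member puts the barrier in electronic energy above the separated molecules at ωB97M-V/def2-TZVP//B3LYP-D3(BJ)/def2-SVP in the gas phase of that member at 12.0 kcal/mol, which came out 0.2 kcal/mol too high.

Now the barriers themselves. Begin with the ethyl and cyclopropyl groups, where C9 carries a saturated carbon with hydrogens on it. The barrier in electronic energy above the separated molecules at ωB97M-V/def2-TZVP//B3LYP-D3(BJ)/def2-SVP in the gas phase for the cyclopropyl member, 17.2 kcal/mol, and that for the ethyl member, 18.0 kcal/mol, are about the same. Next comes one halogen member beside the vinyl member: the barrier in electronic energy above the separated molecules at ωB97M-V/def2-TZVP//B3LYP-D3(BJ)/def2-SVP in the gas phase for the vinyl member, 18.5 kcal/mol, is higher than that for the bromo member, 13.0 kcal/mol. The group with three fluorines enters the calculation with a barrier of 14.7 kcal/mol in electronic energy above the separated molecules at ωB97M-V/def2-TZVP//B3LYP-D3(BJ)/def2-SVP in the gas phase for the trifluoromethyl member. The lowest barrier in electronic energy above the separated molecules at ωB97M-V/def2-TZVP//B3LYP-D3(BJ)/def2-SVP in the gas phase in the series is 11.8 kcal/mol, for the chloro member. Across the six lies a range of 6.7 kcal/mol between the lowest and the highest value of the barrier in electronic energy above the separated molecules at ωB97M-V/def2-TZVP//B3LYP-D3(BJ)/def2-SVP in the gas phase in the series.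

Does the reaction energy go along with the barrier here, pair by pair?

Among the six members, in every pair that differs in both, the lower barrier in electronic energy above the separated molecules at ωB97M-V/def2-TZVP//B3LYP-D3(BJ)/def2-SVP in the gas phase goes with the lower reaction energy between the separate, relaxed molecules of the two sides; in one further pair the barrier differs though the reaction energy does not.

Now the two new bonds at the transition state. For the two halogen members, the optimised structures have lengths of 2.31 Å for C9-C4 and 2.39 Å for O5-C6 at the transition state of the chloro member and lengths of 2.30 Å for C9-C4 and 2.36 Å for O5-C6 at the transition state of the bromo member. The trifluoromethyl group comes with lengths of 2.26 Å for C9-C4 and 2.35 Å for O5-C6 at the transition state of the trifluoromethyl member. The cyclopropyl group comes with lengths of 2.23 Å for C9-C4 and 2.28 Å for O5-C6 at the transition state of the cyclopropyl member. The ethyl group comes with lengths of 2.22 Å for C9-C4 and 2.28 Å for O5-C6 at the transition state of the ethyl member. The vinyl group comes with lengths of 2.22 Å for C9-C4 and 2.29 Å for O5-C6 at the transition state of the vinyl member.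

Does the C9-C4 distance at the transition state go along with the barrier?

Among the six members, in every pair that differs in both, the lower barrier in electronic energy above the separated molecules at ωB97M-V/def2-TZVP//B3LYP-D3(BJ)/def2-SVP in the gas phase goes with the longer C9-C4 distance at the transition state; in three further pairs the barrier differs though that distance does not.

And the O5-C6 distance, does it go along with the barrier?

Among the six members, in every pair that differs in both, the lower barrier in electronic energy above the separated molecules at ωB97M-V/def2-TZVP//B3LYP-D3(BJ)/def2-SVP in the gas phase goes with the longer O5-C6 distance at the transition state; in three further pairs the barrier differs though that distance does not.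

One more look at the same transition states remains. The bond orders are of Wiberg's kind, in the IAO basis, at B3LYP-D3(BJ)/def2-SVP. Where on the way to the ring do these structures stand? The transition state is early in all six members. With chlorine on C9, C9-C4 has made 25% of its change in bond order at the transition state of the chloro member, and O5-C6 has made 21% of its change in bond order. With the vinyl group on C9, C9-C4 has made 31% of its change in bond order at the transition state of the vinyl member, and O5-C6 has made 26% of its change in bond order.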